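`C[C:2](C)([CH2:8]C1CCCC1)[N+:1](=[O:6])[O-:3]`

The bonds to settle are H8-O3, which forms, and H8-C8 and C2-N1, which break, in `C[C:2](C)([CH2:8]C1CCCC1)[N+:1](=[O:6])[O-:3]>>C[C:2](C)=[CH:8]C1CCCC1.[N:1](=[O:6])[OH:3]`. The step drawn here, read from left to right, is a five-centre loss of nitrous acid from a nitroalkane. C2 carries two methyl groups and, through N1, the nitro group. Its neighbour C8 is a methylene carbon bearing H8 and the cyclopentyl group. In the products C8-C2 is a double bond and the former H8 sits on O3 in nitrous acid. So H8 has to cross from C8 to an oxygen of the group attached to C2. How far does each bond stretch on the way, and how do the atoms line up?

The reactant has H8-C8 measuring 1.10 Å at the reactant end of the path and C2-N1 measuring 1.55 Å. The optimised saddle point has H8-O3 at 1.29 Å and H8-C8 at 1.34 Å and C2-N1 at 2.31 Å at the transition state, and it holds the hydrogen and the nitrogen across C8-C2 at an angle H8-C8-C2-N1 of -5° at the transition state.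

How far has each bond come by then? Bond orders are Wiberg bond orders in the IAO basis and charges are IAO charges. H8-O3 has made 50% of its change in bond order at the transition state, H8-C8 has made 56% of its change in bond order, and C2-N1 has made 78% of its change in bond order. C2-N1 is further along than H8-O3 at the transition state, and the bond order of C2-N1 at the transition state, 0.18, is smaller than that of H8-C8, 0.44. And C8-C2, drawn single at the start and double at the end? The saddle point has a bond order of 1.38 for C8-C2 at the transition state.

Is this one event or several? Along the path the bonds change in one stage, and along the path H8-C8 and H8-O3 change together. Which bonds stretch in the motion across the top? The saddle point has a single imaginary frequency of 1251i cm-1. Of the stretching of the three forming and breaking bonds in the imaginary mode, H8-O3 makes up 50%, and of the stretching of the three forming and breaking bonds in the imaginary mode, C2-N1 makes up 0%.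

What charge does the travelling hydrogen carry? The reactant has H8 with a charge of 0.14 e at the reactant end of the path, and the saddle point has H8 with a charge of 0.28 e at the transition state. For N1 the pair is N1 with a charge of 0.54 e at the reactant end of the path and N1 with a charge of 0.26 e at the transition state.

Where does the saddle point lie between reactant and product? The saddle point is late, and on average the three forming and breaking bonds stand at 61% of their change in bond order at the transition state.

What does all this cost? Energies are given in free energy (low modes after Grimme, 1 M) at B3LYP-D3(BJ)/def2-SVP in the gas phase and a barrier is counted from the minimum at the reactant end of the path, unless something else is named. Does the height depend on the method? On the geometries optimised at B3LYP-D3(BJ)/def2-SVP, the saddle point's and those of the minima on both sides, the barrier in free energy (low modes after Grimme, 1 M) above the minimum at the reactant end of the path in the gas phase comes to 35.3 kcal/mol at B3LYP-D3(BJ)/def2-SVP, 36.0 kcal/mol at B3LYP/6-31G(d), 36.8 kcal/mol at B3LYP-D3(BJ)/6-31G(d) and 40.4 kcal/mol at M06-2X/6-311+G(d,p).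

Does a polar solvent move it? At B3LYP-D3(BJ)/def2-SVP, in electronic energy, the SMD (solvation model based on density) continuum model of acetonitrile in place of the gas phase moves the barrier, counted from the reactant at its lowest located minimum, by 0.6 kcal/mol: the two values count as about the same.

Where does the step end? The calculation closes it with a reaction energy of 10.7 kcal/mol between the minima at the two ends of the path, in free energy (low modes after Grimme, 1 M) at B3LYP-D3(BJ)/def2-SVP in the gas phase.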